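Two bonds have to be made and two have to be broken in `CC[NH+:6](CC)[BH3-:1].C[CH:4]=[O:3]>>CC[N:6](CC)[BH2:1].C[CH2:4][OH:3]`: H6-O3 and H1-C4 form, H6-N6 and B1-H1 break. The step drawn here, read from left to right, is a transfer of two hydrogens from an amine borane to a carbonyl group.

Read the two reactants one at a time. In `CC[NH+:6](CC)[BH3-:1]`, H6 is bonded to N6 and H1 to B1, and N6 and B1 are bonded to each other; N6 carries a formal positive charge, B1 a formal negative one, and two ethyl groups stay on N6 from one side of the arrow to the other. In `C[CH:4]=[O:3]`, C4 carries a methyl group and one hydrogen of its own, and O3 is double-bonded to C4. On the right of the arrow, `C[CH2:4][OH:3]` has the former H6 on O3 and the former H1 on C4, and `CC[N:6](CC)[BH2:1]` keeps N6 and B1 bonded, with neither atom drawn with a charge. C4-O3 drops to a single bond. C4 and O3 are the two atoms that take up a hydrogen; N6 and B1 are the two that give one up.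

Unless something else is named, an energy here is an electronic energy at B3LYP-D3(BJ)/def2-SVP in the gas phase, and a barrier is counted from the complex of the two partners. Bond orders are Wiberg bond orders in the IAO basis.

Now follow the path from the reactant end. Look at H6 between N6 and O3, and at H1 between B1 and C4. 2% into the stretch of the path in which the bonds change, the electronic energy at B3LYP-D3(BJ)/def2-SVP in the gas phase stands at 5.7 kcal/mol above the complex of the two partners; H6-O3 is 1.67 Å long (bond order 0.09), H1-C4 is 2.08 Å long (0.06), H6-N6 is 1.03 Å long (0.79), B1-H1 is 1.24 Å long (0.90).

Where does the transition state lie? The transition state lies at 43% of the stretch of the path in which the bonds change, and judged by how far the bond changes have come, the transition state is central. At that saddle point, watch H1 between B1 and C4 again. 43% into the stretch of the path in which the bonds change, the electronic energy at B3LYP-D3(BJ)/def2-SVP in the gas phase stands at 12.6 kcal/mol above the complex of the two partners; H6-O3 is 1.35 Å long (bond order 0.30), H1-C4 is 1.35 Å long (0.46), H6-N6 is 1.15 Å long (0.58), B1-H1 is 1.39 Å long (0.48). At 43% of that stretch the path is not yet at its end: the energy there lies 25.7 kcal/mol above the minimum at the product end of the path. The step has a -13.1 kcal/mol reaction energy in electronic energy between the minima at the two ends of the path at B3LYP-D3(BJ)/def2-SVP in the gas phase.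

How high is the climb from the complex to that saddle point? The calculation finds a barrier of 12.6 kcal/mol in electronic energy above the complex of the two partners at B3LYP-D3(BJ)/def2-SVP in the gas phase. Beside it stands a barrier of 16.7 kcal/mol in electronic energy above the complex of the two partners at ωB97M-V/def2-TZVP//B3LYP-D3(BJ)/def2-SVP in the gas phase.

Do H6-O3 and H6-N6 change together or one after the other? Along the path H6-O3 and H6-N6 change together. H6-O3 is half changed at 49% of the stretch of the path in which the bonds change, and H6-N6 is half changed at 49% of that stretch.

And how do the two bonds at H1 stand, B1-H1 and H1-C4? B1-H1 is half changed at 43% of that stretch, and H1-C4 is half changed at 44% of that stretch. At the transition state, B1-H1 and H1-C4 are about equally far along.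

What of the bonds at H1 against those at H6, at the saddle point? At the transition state, H1-C4 is further along than H6-O3, and at the transition state, H6-N6 is less advanced than B1-H1.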